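Question: for the step `CS[CH:6]=[C:2]=O.CSC=[C:3]=[O:1]>>CS/C=[C:3]1\[C@@H:6](SC)[C:2](=O)[O:1]1`, how high is the barrier, and how far does it differ from one surrounding to another?

Answer: The two partners are the same molecule, `CSC=C=O`, and the labels tell the two copies apart. Each copy is a chain of two carbons and one oxygen joined by two double bonds: the end carbon carries one hydrogen and a methylthio group, the central carbon carries only its two neighbours in the chain, and the oxygen is terminal. In the copy `CS[CH:6]=[C:2]=O`, C6 is the end carbon, with the sulfur of the methylthio group directly on it, and C2 is the central carbon next to it. In the copy `CSC=[C:3]=[O:1]`, C3 is the central carbon and O1 is the terminal oxygen on it.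

Now the product, `CS/C=[C:3]1/[O:1][C:2](=O)[C@@H:6]1SC`. Its ring has four atoms, three carbons and one oxygen. Going round it as drawn, C3 is bonded to C6, C6 to C2, C2 to O1, and O1 back to C3. C2 keeps its own terminal oxygen by a double bond, so C2 and O1 make up an ester group inside the ring. C6 keeps its hydrogen and its methylthio group and is a stereocentre in the product. C3 keeps its double bond to the carbon bearing the other methylthio group, and that double bond stands outside the ring.

Setting the two sides against each other gives the bond changes. Two bonds form, and both join one copy to the other: C6-C3 is a new bond and C2-O1 is a new bond. Inside the copies, C6-C2 drops to a single bond and C3-O1 drops to a single bond.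

No structure was relaxed in a solvent: each number there rests on single points at the gas-phase geometries and is set against the gas phase; energies are electronic, at B3LYP-D3(BJ)/def2-SVP, the barrier counted from the complex of the two partners; 0.5 kcal/mol or less counts as about the same. For this joining of the two copies the calculation gives a barrier of 24.8 kcal/mol in the gas phase. In the conductor-like model acetonitrile lowers the barrier by 5.4 kcal/mol and toluene lowers it by 2.9 kcal/mol. In SMD acetonitrile lowers the barrier by 5.9 kcal/mol and toluene lowers it by 2.9 kcal/mol. The conductor-like model and SMD lie within 0.5 kcal/mol of each other in the barrier, for each solvent. The charges are IAO charges. The labelled atoms are C6, the end carbon of one copy, C2, the central carbon of that copy, and C3 and O1, the central carbon and the oxygen of the other copy; at them C6-C3 and C2-O1 form, and C6-C2 and C3-O1 each drop to a single bond. The labelled atoms bear about as much charge, whatever its sign, at the transition state as at the reactant end of the path. In every 100 steps computed alike whose labelled atoms bear about as much charge, signs aside, at the transition state, acetonitrile in the conductor-like model lowers the barrier in 51, raises it in 16 and leaves it about the same in 33: this step belongs to the 51 with the lower barrier; in SMD acetonitrile lowers this step's barrier.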